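The problem as set: the four-membered ring compound `CN1NC(=O)C1C=O` rearranges to the six-membered ring `CN1C=COC(=O)N1`, written with labels as `CN1N[C:5](=O)[CH:1]1[CH:9]=[O:8]>>CN1N[C:5](=O)[O:8][CH:9]=[CH:1]1`. How high is the barrier of this step, and what is its reaction energy? On the convention of the answer: barriers are counted from the reactant as the data set optimised it on its own; unless something else is named they are given in electronic energy, in the gas phase, at B3LYP-D3/TZVP. Bond orders and charges are ours, at B3LYP-D3(BJ)/def2-SVP on the geometries of the RGD1 data set; the energies are that set's own, at B3LYP-D3/TZVP; the set assigned the saddle point to this reaction with a trained classifier, and it reports no path followed from it at a DFT level. The data set lists this step in the opposite direction: the side told here as the reactant is the one that it lists as the product, and the barrier told here is counted from the data set's own energies of the saddle point and of that side.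

The solution begins with the drawn structures. The reactant is a ring of four atoms: two nitrogens, one of them carrying a methyl group, the carbonyl carbon C5 and the carbon C1. C1 bears a formyl group, made of C9 and O8. In the product the ring has six atoms, and O8 and C9 are now members of it, placed between C5 and C1. Reading the two drawings side by side gives the bookkeeping. C5-C1 breaks. C5-O8 forms. C9-O8 drops to a single bond, and C9-C1 rises to a double bond. The carbonyl carbon is therefore handed from carbon to oxygen across the formyl group, and the four reacting atoms C5, C1, C9 and O8 make a ring of four at the transition state.

What would a chemist with only these drawings say about the saddle point? The forecaster reasoned that the breaking bond would leave negative charge on C1, spread into the formyl group, and positive charge on C5, supported by the neighbouring nitrogen. It thought that a lone pair on O8 could reach C5 while the old bond stretches, which should make the shift easier than a plain four-centre shift. The forecaster judged that opening the small ring should make the product the stabler side, so that the saddle point should come early. It therefore expected the breaking bond to be only moderately stretched and the forming bond to be still long. For the barrier, the forecaster argued that charge separation without a solvent would keep it up, while the stabilised charges and the ring opening should keep it within reach.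

Now to the geometry that the calculation gives. The saddle point shows lengths of 2.27 Å for C5-C1 and 2.06 Å for C5-O8 at the transition state. On the breaking bond: the forecast of 2.05 Å for C5-C1 came out 0.22 Å too short. On the forming bond: the forecast of 2.15 Å for C5-O8 came out 0.09 Å too long, which counts as a hit.

The next question is how far each bond has changed, and that needs a definition: charges are IAO charges and bond orders are Wiberg bond orders in the IAO basis, at B3LYP-D3(BJ)/def2-SVP on the data set's geometries. The calculation gives a bond order of 0.22 for C5-C1 at the transition state and a bond order of 0.26 for C5-O8. On the share of change: C5-C1 has made 75% of its change in bond order, and C5-O8 has made 24% of its change in bond order. On the two compared: C5-C1 is further along than C5-O8 at the transition state. Averaged over both, the two forming and breaking bonds have made 50% of their change in bond order on average at the transition state, and the saddle point is central. For the formyl unit the calculation gives a bond order of 1.40 for C9-O8 at the transition state and a bond order of 1.36 for C9-C1.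

Is charge separated at the saddle point? The calculation puts 0.52 e on C5, -0.51 e on O8 and -0.23 e on C1.

That leaves the energies. For the climb the calculation gives a barrier in electronic energy at B3LYP-D3/TZVP in the gas phase (above the reactant as the data set optimised it on its own) that comes to 48.1 kcal/mol. On the height: the blind forecast of 30.0 kcal/mol for the barrier in electronic energy at B3LYP-D3/TZVP in the gas phase (above the reactant as the data set optimised it on its own) came out 18.1 kcal/mol too low. Between the two sides the calculation finds a reaction energy of -11.7 kcal/mol in electronic energy at B3LYP-D3/TZVP in the gas phase (between the molecules of the two sides, each as the data set optimised it on its own). The way back has a reverse barrier of 59.8 kcal/mol in electronic energy at B3LYP-D3/TZVP in the gas phase (above the product as the data set optimised it on its own).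

In short: a barrier of 48.1 kcal/mol in electronic energy at B3LYP-D3/TZVP in the gas phase (above the reactant as the data set optimised it on its own); a reaction energy of -11.7 kcal/mol in electronic energy at B3LYP-D3/TZVP in the gas phase (between the molecules of the two sides, each as the data set optimised it on its own).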